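The drawing `Fc1cccc([C:1]#[N+:6][O-:4])c1.CCO[C:9]#[CH:2]>>CCO[c:9]1[c:1](-c2cccc(F)c2)[n:6][o:4][cH:2]1` places a fluorophenyl ring on C1 and an ethoxy group on C9, while C2 carries a single hydrogen. The fluorine stands meta to the ring carbon attached to C1. One molecule is an aryl nitrile oxide: C1 is triply bonded to N6, which carries a formal positive charge, and N6 is singly bonded to O4, which carries a formal negative charge. The other molecule is a terminal alkyne and an ethyl ether: C9 and C2 share the triple bond, C9 holds the oxygen of the ethoxy group, and C2 is the unsubstituted end. The drawing pairs the oxygen-bearing alkyne carbon with the carbon of the nitrile oxide, and the unsubstituted alkyne carbon with its oxygen: a new C1-C9 bond forms, and a new O4-C2 bond forms. C1-N6 drops to a double bond and C9-C2 drops to a double bond, and neither of them breaks. The product contains a new ring of five atoms. Within it, C1 bears the aryl ring, C9 the ethoxy group and C2 its hydrogen, and N6 and O4 carry no formal charge.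

This reaction's class has a card (a summary in numbers, counted over reactions of one class), which rests on 47 reactions of our own computing; each is, as drawn, a 1,3-dipolar cycloaddition of a nitrile oxide to an alkyne; all of them pair a nitrile oxide with a terminal alkyne; where a reaction has more than one path, the card counts the one that bonds the substituted carbon of the alkyne to the carbon end of the dipole. The level is ωB97M-V/def2-TZVP//B3LYP-D3(BJ)/def2-SVP in the gas phase, the energies are electronic, and a barrier counts from the separated molecules. From 10.7 kcal/mol to 16.7 kcal/mol run the middle eight tenths of the card's barriers; the median of all is 14.2 kcal/mol. The card's test on itself: each member is left out in turn and given the median of the others; the mean absolute error is 1.9 kcal/mol, and 66% of the estimates lie within two kcal/mol. Made without this reaction, the estimate is 14.2 kcal/mol. 16.0 kcal/mol is the barrier from this reaction's own calculation. The range of eight in ten of the card's barriers has this one inside it. At 1.8 kcal/mol too low, the estimate's miss is about as large as the card's mean error of 1.9 kcal/mol. At the saddle point, C1-C9 spans 2.20 Å to 2.29 Å over the card's middle eight tenths, is estimated at 2.25 Å and calculated at 2.24 Å; O4-C2 spans 2.26 Å to 2.39 Å over the card's middle eight tenths, is estimated at 2.33 Å and calculated at 2.32 Å.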